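`C/[CH:4]=[NH+:5]\[C-:1](N)O.[CH4:6]`

Of C1-C6, C4-H6 and C6-H6, which have to be made and which broken in `C/[CH:4]=[NH+:5]\[C-:1](N)O.[CH4:6]>>C[CH2:4][NH:5][C:1](N)(O)[CH3:6]`? What changes in this step is this: a carbon-carbon bond forms, a carbon-hydrogen bond forms, a carbon-hydrogen bond breaks and a carbon-nitrogen double bond becomes a single bond; the class of this step holds steps that start from two molecules, taken from a public data set and computed anew, that share one pattern of such changes with it. The class takes in which changing bonds share an atom and leaves out all else in a structure; in size the members go up to 10 non-hydrogen atoms.

What are the two molecules? The first, `C/[CH:4]=[NH+:5]\[C-:1](N)O`, is neutral overall and carries two formal charges on neighbouring atoms: N5 holds the positive one and bears one hydrogen, and C1 holds the negative one and bears an amino group and a hydroxyl group. C4 stands at the other end of the double bond to N5 and bears a methyl group and one hydrogen. The second molecule is methane, `[CH4:6]`, whose carbon C6 bears four hydrogens, H6 among them.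

Where does each atom of methane end up? H6 leaves C6 for C4: C6-H6 breaks and C4-H6 forms. C6, with its three remaining hydrogens, joins the charged carbon: C1-C6 forms.

What is new in the product, `C[CH2:4][NH:5][C:1]([CH3:6])(N)O`? Both formal charges are gone. C6 is now a methyl group on C1, which has four substituents, and C4 is the methylene of an ethyl group on N5, with H6 as its second hydrogen.

Both barriers are electronic energies in the gas phase, counted from the separated molecules, on geometries from B3LYP-D3(BJ)/def2-SVP.

This step's barrier reads 22.9 kcal/mol at B3LYP-D3(BJ)/def2-SVP and 23.9 kcal/mol at ωB97M-V/def2-TZVP, a move by +1.0 kcal/mol. Of its class 78 steps are computed alike: for them that move has a median of +3.1 kcal/mol, and eight of ten lie between +1.0 kcal/mol and +6.3 kcal/mol: this step lies at the lower edge of that span. The class's median move, +3.1 kcal/mol, is smaller than the allowance, so it is the allowance that counts; for a next step computed alike expect the barrier at ωB97M-V/def2-TZVP within 3.2 kcal/mol of its barrier at B3LYP-D3(BJ)/def2-SVP plus the class's median: it held in eight of ten or more of these steps. If nothing is added, this step's barrier at B3LYP-D3(BJ)/def2-SVP is 1.0 kcal/mol off the one at ωB97M-V/def2-TZVP; the sum with the median, 26.0 kcal/mol, is 2.1 kcal/mol off, within the allowance; on this step the median added makes the miss larger, not smaller. This step belongs to the 78 steps counted.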